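Two bonds to make in `Cl[C:2]1=[CH:8]CC[CH:1]=[CH:3]1.CN(C)C(=O)[C:6]#[CH:7]>>CN(C)C(=O)[C:6]1=[CH:7][C@H:1]2CC[C@@H:8]1[C:2](Cl)=[CH:3]2`: C8-C6 and C1-C7, and no bond is drawn as breaking. In `Cl[C:2]1=[CH:8]CC[CH:1]=[CH:3]1` the diene runs C8, C2, C3, C1, with chlorine on C2 and two methylene carbons linking C8 to C1. The alkyne `CN(C)C(=O)[C:6]#[CH:7]` carries the dimethylamide group on C6 and a hydrogen on C7. Reading the two sides of the drawing: C2-C3 rises to a double bond, C8-C2 drops to a single bond, C3-C1 drops to a single bond, C6-C7 drops to a double bond. At the saddle point the reacting atoms form a ring of six atoms.

The step drawn here, read from left to right, is a Diels-Alder reaction with an alkyne as the dienophile. Turning an acyl group about its bond to the alkyne carbon can give more than one saddle point, and only one of them is given here, so its barrier is not shown to be the lowest; a check of eight reactions of amide, aldehyde, trifluoromethyl ketone and diester alkynes (b3lyp-d3bj with def2-svp, up to five starts each) found two to four, the two lowest about the same in height on six, close on two.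

The saddle point and the minima on both sides were optimised at B3LYP-D3(BJ)/def2-SVP, and each other level in these notes is a single point on those geometries. Open questions for later me: how high is the barrier at each level, what reaction energy goes with it, and how far does each barrier stand from the one at the geometry's own level?

Convention for these notes: here the level is B3LYP-D3(BJ)/def2-SVP in the gas phase, energies are told in electronic energy and a barrier is measured from the separated molecules, save where something else is named. Starting from the geometry's own level, the step has a 9.6 kcal/mol barrier in electronic energy above the separated molecules at B3LYP-D3(BJ)/def2-SVP in the gas phase. For the whole step, the calculation finds a -55.1 kcal/mol reaction energy in electronic energy between the separate, relaxed molecules of the two sides at B3LYP-D3(BJ)/def2-SVP in the gas phase.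

Now another functional on the same basis set. The step has an 8.1 kcal/mol barrier in electronic energy above the separated molecules at PBE0-D3(BJ)/def2-SVP//B3LYP-D3(BJ)/def2-SVP in the gas phase. Its reaction energy is a -65.4 kcal/mol reaction energy in electronic energy between the separate, relaxed molecules of the two sides at PBE0-D3(BJ)/def2-SVP//B3LYP-D3(BJ)/def2-SVP in the gas phase. Against the reference, with B3LYP-D3(BJ)/def2-SVP as the reference, PBE0-D3(BJ)/def2-SVP//B3LYP-D3(BJ)/def2-SVP gives a barrier, counted from the separated molecules, that is 1.5 kcal/mol lower, in electronic energy in the gas phase.

That basis set once again, with a third functional. Here the step has a 15.0 kcal/mol barrier in electronic energy above the separated molecules at ωB97X-D/def2-SVP//B3LYP-D3(BJ)/def2-SVP in the gas phase. Its reaction energy is a -60.4 kcal/mol reaction energy in electronic energy between the separate, relaxed molecules of the two sides at ωB97X-D/def2-SVP//B3LYP-D3(BJ)/def2-SVP in the gas phase. The shift: with B3LYP-D3(BJ)/def2-SVP as the reference, ωB97X-D/def2-SVP//B3LYP-D3(BJ)/def2-SVP gives a barrier, counted from the separated molecules, that is 5.4 kcal/mol higher, in electronic energy in the gas phase.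

Then that functional on two other basis sets. The saddle point now stands at a 17.5 kcal/mol barrier in electronic energy above the separated molecules at ωB97X-D/6-311+G(d,p)//B3LYP-D3(BJ)/def2-SVP in the gas phase. The whole step comes to a -54.4 kcal/mol reaction energy in electronic energy between the separate, relaxed molecules of the two sides at ωB97X-D/6-311+G(d,p)//B3LYP-D3(BJ)/def2-SVP in the gas phase. With B3LYP-D3(BJ)/def2-SVP as the reference, ωB97X-D/6-311+G(d,p)//B3LYP-D3(BJ)/def2-SVP gives a barrier, counted from the separated molecules, that is 7.9 kcal/mol higher, in electronic energy in the gas phase.

The second of the two comes next. This single point has an 18.9 kcal/mol barrier in electronic energy above the separated molecules at ωB97X-D/def2-TZVP//B3LYP-D3(BJ)/def2-SVP in the gas phase. The whole step comes to a -52.8 kcal/mol reaction energy in electronic energy between the separate, relaxed molecules of the two sides at ωB97X-D/def2-TZVP//B3LYP-D3(BJ)/def2-SVP in the gas phase. With B3LYP-D3(BJ)/def2-SVP as the reference, ωB97X-D/def2-TZVP//B3LYP-D3(BJ)/def2-SVP gives a barrier, counted from the separated molecules, that is 9.3 kcal/mol higher, in electronic energy in the gas phase.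

One functional is left. The step has a 15.4 kcal/mol barrier in electronic energy above the separated molecules at M06-2X/6-311+G(d,p)//B3LYP-D3(BJ)/def2-SVP in the gas phase. Its reaction energy is a -52.6 kcal/mol reaction energy in electronic energy between the separate, relaxed molecules of the two sides at M06-2X/6-311+G(d,p)//B3LYP-D3(BJ)/def2-SVP in the gas phase. With B3LYP-D3(BJ)/def2-SVP as the reference, M06-2X/6-311+G(d,p)//B3LYP-D3(BJ)/def2-SVP gives a barrier, counted from the separated molecules, that is 5.8 kcal/mol higher, in electronic energy in the gas phase.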